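`Fc1ccccc1[CH:9]=[CH2:5].C[C:7](=[O:10])[O:4][OH:2]`

Notes to self, starting with the bond ledger. C5-O2 forms and C9-O2 forms. H2-O10 forms as well. O2-H2 breaks and O2-O4 breaks. C5-C9 drops to a single bond, C7-O10 drops to a single bond, and O4-C7 rises to a double bond. Everything happens in the same step.

The alkene is `Fc1ccccc1[CH:9]=[CH2:5]`, a vinyl group on a benzene ring that carries a fluorine next to the point of attachment. C9 is the carbon on the ring, C5 is the methylene end. The oxidant is `C[C:7](=[O:10])[O:4][OH:2]`. O2 is its outer oxygen, bonded to H2 on one side and to O4 on the other. The products are the epoxide `Fc1ccccc1[C@H:9]1[CH2:5][O:2]1`, a three-membered ring as drawn, and the acid `C[C:7]([OH:10])=[O:4]`. Note the swap inside the acid part: O10 starts as the carbonyl oxygen and ends bearing the former H2, while O4 starts as the peroxide oxygen and ends as the carbonyl oxygen. So O2 is handed to the alkene and H2 is handed across to O10.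

Bookkeeping before any energy: energies are given in electronic energy at B3LYP-D3(BJ)/def2-SVP in the gas phase, unless something else is named, and a barrier is counted from the separated molecules. The saddle point and the minima were optimised at that level; every other level below is a single point on those geometries.

Open questions for this step. How high is the barrier at the level of the geometries? How many kcal/mol separate the other levels from it? What does each give for the reaction energy?

The starting answer is a barrier in electronic energy above the separated molecules at B3LYP-D3(BJ)/def2-SVP in the gas phase that comes to 12.5 kcal/mol. Alongside it stands a reaction energy of -46.2 kcal/mol in electronic energy between the separate, relaxed molecules of the two sides at B3LYP-D3(BJ)/def2-SVP in the gas phase.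

Next level by name, the same functional family with another basis set: the calculation finds a barrier in electronic energy above the separated molecules at B3LYP/6-31G(d)//B3LYP-D3(BJ)/def2-SVP in the gas phase that comes to 14.0 kcal/mol. As for the shift, set against B3LYP-D3(BJ)/def2-SVP, B3LYP/6-31G(d)//B3LYP-D3(BJ)/def2-SVP raises the barrier, counted from the separated molecules, by 1.5 kcal/mol, both in electronic energy in the gas phase. Its product side gives a reaction energy of -44.7 kcal/mol in electronic energy between the separate, relaxed molecules of the two sides at B3LYP/6-31G(d)//B3LYP-D3(BJ)/def2-SVP in the gas phase.

Then the next functional name, with the basis set of the geometries: on those geometries comes a barrier in electronic energy above the separated molecules at PBE0-D3(BJ)/def2-SVP//B3LYP-D3(BJ)/def2-SVP in the gas phase that comes to 16.2 kcal/mol. Set against B3LYP-D3(BJ)/def2-SVP, PBE0-D3(BJ)/def2-SVP//B3LYP-D3(BJ)/def2-SVP raises the barrier, counted from the separated molecules, by 3.7 kcal/mol, both in electronic energy in the gas phase. Computed with it is a reaction energy of -51.7 kcal/mol in electronic energy between the separate, relaxed molecules of the two sides at PBE0-D3(BJ)/def2-SVP//B3LYP-D3(BJ)/def2-SVP in the gas phase.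

The third functional name comes with two basis sets. The one comes out with a barrier in electronic energy above the separated molecules at ωB97X-D/6-311+G(d,p)//B3LYP-D3(BJ)/def2-SVP in the gas phase that comes to 21.2 kcal/mol. Set against B3LYP-D3(BJ)/def2-SVP, ωB97X-D/6-311+G(d,p)//B3LYP-D3(BJ)/def2-SVP raises the barrier, counted from the separated molecules, by 8.8 kcal/mol, both in electronic energy in the gas phase. Here the two sides are separated by a reaction energy of -51.3 kcal/mol in electronic energy between the separate, relaxed molecules of the two sides at ωB97X-D/6-311+G(d,p)//B3LYP-D3(BJ)/def2-SVP in the gas phase.

The other yields a barrier in electronic energy above the separated molecules at ωB97X-D/def2-TZVP//B3LYP-D3(BJ)/def2-SVP in the gas phase that comes to 24.0 kcal/mol, beside a reaction energy of -49.7 kcal/mol in electronic energy between the separate, relaxed molecules of the two sides at ωB97X-D/def2-TZVP//B3LYP-D3(BJ)/def2-SVP in the gas phase. Set against B3LYP-D3(BJ)/def2-SVP, ωB97X-D/def2-TZVP//B3LYP-D3(BJ)/def2-SVP raises the barrier, counted from the separated molecules, by 11.5 kcal/mol, both in electronic energy in the gas phase.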